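Start with the drawing: `[N-:4]=[N+:8]=[O:1].CC(=O)N[CH:9]=[CH2:2]>>CC(=O)N[C@H:9]1[O:1][N:8]=[N:4][CH2:2]1`. What sits at the reacting atoms? C9 carries an acetylamino group, attached through its nitrogen, and one hydrogen, while C2 is a bare methylene end. As drawn, from left to right, this step is a 1,3-dipolar cycloaddition of nitrous oxide to an alkene. What are the two molecules, then? You can read nitrous oxide as a chain of three atoms, N4, N8 and O1, with the formal negative charge on N4 and the formal positive charge on N8. The amide partner brings the double bond between C9 and C2. Which bonds change? Two bonds form: O1-C9 and N4-C2. C9-C2 drops to a single bond, and O1-N8 drops to a single bond. The product is a five-membered ring of O1, N8, N4, C2 and C9 with no formal charge, and its acetylamino group stands on C9, a stereocentre as drawn. As its zero a barrier has the separated molecules; the structures are the gas-phase ones throughout, and a solvent model is laid on them in single-point calculations; the barriers told here are electronic energies, all at B3LYP-D3(BJ)/def2-SVP. For this step the calculation gives a barrier of 21.9 kcal/mol in a conductor-like polarizable continuum model of acetonitrile and of 20.1 kcal/mol in the SMD (solvation model based on density) continuum model of acetonitrile, a shift of -1.8 kcal/mol with the change of model. Taking the 284 counted steps of the class together, the median of the shifts is -1.5 kcal/mol, and -1.9 kcal/mol to -1.2 kcal/mol is the span of eight in ten; this step is one of the counted; it lies within that span. As for a further step of this class, the barrier in the SMD model of acetonitrile is estimated as the one in the conductor-like model of acetonitrile less 1.5 kcal/mol, the margin being 0.4 kcal/mol (so far does the span reach from its median); the margin is as wide as the shift scatters in the class and says nothing of a model's accuracy. Taking this step as the case, 21.9 kcal/mol less 1.5 kcal/mol is 20.4 kcal/mol, while the SMD model of acetonitrile gives 20.1 kcal/mol, and that leaves 0.3 kcal/mol, inside the margin; the barrier in the conductor-like model of acetonitrile, left as it is, lies 1.8 kcal/mol from the value computed in the SMD model of acetonitrile.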